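`CCOC(=O)[C:4]1=[C:1](C)[N:6](C)[C:7](=[O:5])[C:8]1=[O:10]>>CCOC(=O)[C:4](/[C:1](C)=[N:6]/C)=[C:8]=[O:10].[C-:7]#[O+:5]`

`C[C:1]1=[C:4](Cl)[C:8](=O)[C:7](=[O:5])[N:6]1C>>C/[C:1]([C:4](Cl)=[C:8]=O)=[N:6]\C.[C-:7]#[O+:5]`

The two reactions shown share their class: either one, taken from left to right as drawn, is a loss of carbon monoxide from a pyrrole-2,3-dione to an imidoylketene.

Both reactions start from one molecule with a five-membered ring and end in two molecules, neither of which has a ring. On the left stands the ring of N6, C1, C4, C8 and C7, with a methyl group on N6, a methyl group on C1, a double bond between C1 and C4, and carbonyl groups on C7 and C8. On the right stand an open-chain imidoylketene, which holds N6, C1, C4 and C8, and carbon monoxide, which consists of C7 and O5. Two bonds are gone on the right: N6-C7 and C7-C8. No bond joins atoms that were unbonded on the left. As drawn, N6-C1 and C8-C4 each rise to a double bond, C7-O5 rises to a triple bond, and C4-C1 drops to a single bond. The one group that differs stands on C4: an ethoxycarbonyl group in the ethoxycarbonyl member, a chlorine atom in the chloro member. On each side of both reactions, that group sits on the atom shared by C4-C1 and C8-C4, and next to C8, one end of the broken C7-C8 bond.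

Lower means further towards the negative; at 1.0 kcal/mol or less apart, two reaction energies are too close to call; neither kind of energy has structures of its own: structures and harmonic frequencies are those of B3LYP-D3(BJ)/def2-SVP; one definition serves both members: right-hand side less left-hand side, taken between the separate, relaxed molecules of the two sides; the four reaction energies are computed at B3LYP-D3(BJ)/def2-SVP for the gas phase; in the free energies the temperature is 298.15 K and each molecule is an ideal gas at 1 atm; where one molecule becomes two, vibration is traded for the free motion of a further molecule, and the entropy so gained puts the reaction energy in free energy below the electronic one.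

The reaction energies in electronic energy are 41.7 kcal/mol (the ethoxycarbonyl member) and 47.3 kcal/mol (the chloro member): the ethoxycarbonyl member is lower in reaction energy by 5.6 kcal/mol.

In free energy the reaction energy of the ethoxycarbonyl member is 25.1 kcal/mol and that of the chloro member 30.6 kcal/mol: a difference of 5.5 kcal/mol, and the ethoxycarbonyl member lies lower.

On paper, the chloro member's reaction forwards and the ethoxycarbonyl member's backwards add up to an exchange, whose energy is the chloro member's reaction energy less the ethoxycarbonyl member's.

Between electronic energy and free energy the shifts in reaction energy are -16.6 kcal/mol for the ethoxycarbonyl member, -16.7 kcal/mol for the chloro member; with its sign, the difference is +5.6 kcal/mol before and +5.5 kcal/mol after the change, 0.1 kcal/mol apart.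

From 158 reactions of this class 252 pairs were formed and counted: one reaction energy shifts by 16.5 kcal/mol and a pair's difference by 0.4 kcal/mol (median sizes); in eight pairs out of ten the difference changes by 0.9 kcal/mol at most; ranking is possible in electronic energy for 196 pairs: in free energy the ranking comes out the same in 190, opposite in none, too close to call in 6; this pair was itself counted for the class.

For a pair of the class that was not counted, the difference in electronic energy is kept as the estimate in free energy, with 0.9 kcal/mol either way covering eight cases out of ten; the lower member stays the lower in 190 of 196 pairs that can be ranked; for a single reaction energy the median shift is 16.5 kcal/mol: at least twice a difference's 0.4 kcal/mol; agreement between the two settings is counted; the accuracy of the harmonic treatment is a separate matter.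

For this pair the rule is off by 0.1 kcal/mol, a miss within the 0.9 kcal/mol that covers eight pairs in ten; the ethoxycarbonyl member stays the lower member, in electronic energy and in free energy.

How often such an estimate holds was counted on some computed cases of the class; for further cases it may hold less often.

The electronic reaction energies are better taken from ωB97M-V/def2-TZVP, which on the same geometries gives +31.4 kcal/mol for the ethoxycarbonyl member and +37.7 kcal/mol for the chloro member.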